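`O=[C:9]=[C:6](Cl)Cl.CC(C)(c1ccoc1)[C:4]#[CH:1]>>CC(C)(c1ccoc1)[C:4]1=[CH:1][C:6](Cl)(Cl)[C:9]1=O`

`O=[C:9]=[C:6](Cl)Cl.CC(C)(C(=O)C(F)(F)F)[C:4]#[CH:1]>>CC(C)(C(=O)C(F)(F)F)[C:4]1=[CH:1][C:6](Cl)(Cl)[C:9]1=O`

Each of the two reactions drawn here, read from left to right, is a [2+2] cycloaddition of a ketene with an alkyne to a cyclobutenone.

The 3-furyl member and the trifluoroacetyl member differ at one place in the alkyne: the group on its quaternary carbon. In the 3-furyl member this group is a furan ring, joined through a ring carbon that is not bonded to the ring oxygen; in the trifluoroacetyl member it is a trifluoroacetyl group, joined through its carbonyl carbon. The quaternary carbon also carries two methyl groups and is bonded to C4, the inner carbon of a terminal alkyne. C1, the outer carbon, bears the hydrogen. The changed group stands on the carbon next to C4, so it is bonded to neither C4 nor C1.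

The partner in both members is dichloroketene. Its C9 carries the oxygen and is double-bonded to C6, and C6 carries the two chlorine atoms. The bond changes are the same in both members. Two bonds form, C6-C1 and C9-C4. As drawn, no bond breaks outright: C6-C9 drops to a single bond, and C4-C1, triple in the alkyne, is double in the product.

Each product is a cyclobutenone, a four-membered ring of C1, C4, C9 and C6. C9 is the ring's ketone carbon, C6 holds both chlorine atoms, and C1 keeps its hydrogen. C4 carries the quaternary carbon, with the 3-furyl or trifluoroacetyl group intact.

The numbers compared are electronic energies in the gas phase; the two barriers have the same kind of zero: the separated molecules; no lower barrier is named where the two lie within 1.0 kcal/mol; the geometries come from B3LYP-D3(BJ)/def2-SVP for both levels.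

At B3LYP-D3(BJ)/def2-SVP, the 3-furyl member has a barrier of 8.8 kcal/mol and the trifluoroacetyl member one of 10.0 kcal/mol; between the two lies a gap of 1.2 kcal/mol, the 3-furyl member being the lower.

For the 3-furyl member the barrier at B3LYP-D3(BJ)/def2-TZVP is 13.5 kcal/mol, for the trifluoroacetyl member it is 14.8 kcal/mol: the two lie 1.3 kcal/mol apart, and the 3-furyl member has the lower barrier.

Between B3LYP-D3(BJ)/def2-SVP and B3LYP-D3(BJ)/def2-TZVP the two barriers move by +4.7 kcal/mol (the 3-furyl member) and +4.8 kcal/mol (the trifluoroacetyl member): the gap (the trifluoroacetyl member's barrier less the 3-furyl member's) goes from +1.2 kcal/mol to +1.3 kcal/mol and so moves by 0.1 kcal/mol.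

With 73 pairs of 68 reactions of this class counted, 3.0 kcal/mol is the median size of a barrier's move and 0.9 kcal/mol that of a gap's; eight of ten gaps move by 1.4 kcal/mol or less; where the gap is called at B3LYP-D3(BJ)/def2-SVP, in 62 pairs, the order holds at B3LYP-D3(BJ)/def2-TZVP in 58, turns in none and is too close to call in 4; the class's count takes in this pair too.

Turning to a further pair of the class, the gap at B3LYP-D3(BJ)/def2-SVP stands for the gap at B3LYP-D3(BJ)/def2-TZVP, give or take 1.4 kcal/mol in eight cases of ten; a barrier by itself moves by 3.0 kcal/mol in the median, at least twice as far as a gap (0.9 kcal/mol); none of these numbers says how accurate either level is.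

The gap of this pair moves by 0.1 kcal/mol, which lies within the 1.4 kcal/mol that covers eight cases of ten; and the order stands: the lower barrier is the 3-furyl member's at B3LYP-D3(BJ)/def2-SVP and at B3LYP-D3(BJ)/def2-TZVP.

How often such an estimate holds was counted on some computed cases of the class; for further cases it may hold less often.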